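A: Every bond stays in place across this step, and the start and end are drawn alike. The chlorophenyl group stays on sulfur, and the fused bicyclic ring keeps all its atoms.

B: Here is the molecule: `[c:8]12[c:4]([n:3]ccc1ccc[cH:7]2)-[c:1]1[c:5]([NH:2]S(=O)(=O)c2ccc(cc2)Cl)ccc[cH:9]1`. The moving part is C1-C4, which joins the benzene ring to the carbon beside N3. The step is a biaryl-type turn through the plane.

A: What surrounds that bond?

B: Around C1-C4, C5 bears a nitrogen substituent, C9 bears a hydrogen, C8 belongs to a fused ring and N3 is bare.

A: Where do the geometries come from?

B: The energies and coordinates were obtained with OrbMol v2, a neural network potential.

A: Tell the forecast first.

B: The forecaster, looking only at the drawing and the motion, reasoned that H2 on the sulfonamide nitrogen could point at N3 and close a hydrogen-bonded loop. It judged that side attractive rather than crowded, as N3 offered a lone pair and carried no hydrogen. It also thought that the sulfonyl group could swing away from the fused rings and that the hydrogen bond ought to strengthen as the rings neared the plane. On the other side it saw H9 on C9 driven into H7, a clash that it took for the main cost of flatness, along with some widened bond angles. In its view, regained conjugation between the rings and the better hydrogen bond offset part of that cost. It concluded that the minimum stayed twisted, though less than an ordinary biaryl with ortho groups, as the hydrogen bond pulled toward the plane and the peri contact pushed away. With only that contact to pay for, and angle splaying relieving part of it, it committed to a modest barrier through this favourable flat form.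

A: Now the calculation. At the saddle point C5 faces N3 and C9 faces C8. The twist about C1-C4 is about 50° in the form it leaves, 8° at the transition state and about 60° in the form it reaches. The torsion angle C5-C1-C4-C8 is 167° at the saddle.

B: On the twist at the start the forecaster said 45°, which is about 5° too narrow.

A: What happens at the contacts?

B: At the saddle point, where C5 meets N3, H2···N3 is down to 1.82 Å. Where C9 passes C8, the nearest approach is H9···H7 at 1.68 Å.

A: And the bond and the angle at C4?

B: C1-C4 comes to 1.51 Å at the saddle point, against 1.49 Å in the form it leaves and 1.49 Å in the form it reaches. In the form it leaves the angle C1-C4-N3 is 116°, at the saddle point 115°, in the form it reaches 116°.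

A: The potential was trained to match ωB97M-V in def2-TZVPD. Energies next.

B: The scale is gas-phase electronic energy, from the first minimum.

A: The step takes a climb of 15.2 kcal/mol to the saddle point. The barrier is that of one starting conformer.

B: For the barrier the guess was 4.0 kcal/mol, 11.2 kcal/mol too low.

A: And the end of the step?

B: The second minimum sits 6.3 kcal/mol above the first. That leaves 8.9 kcal/mol for the reverse step.

A: One limit remains. Only this passage was computed, not the one that brings C5 past C8.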